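`N#Cc1cccc([C:7]#[N+:8][O-:4])c1.CO[C:5]#[CH:3]`

Which bonds have to be made and broken? Look for them between C7 and C5 and between O4 and C3 in the reaction as drawn: `N#Cc1cccc([C:7]#[N+:8][O-:4])c1.CO[C:5]#[CH:3]>>CO[c:5]1[c:7](-c2cccc(C#N)c2)[n:8][o:4][cH:3]1`. The step drawn here, read from left to right, is a 1,3-dipolar cycloaddition of a nitrile oxide to an alkyne.

What are the two molecules? The one on the left is a benzene ring with two groups meta to each other. One is a cyano group. The other is the nitrile oxide unit: C7 is tied to the ring and joined by a triple bond to N8, and N8, formally positive, carries O4, formally negative. The one on the right is methoxyacetylene, where C5 bears the methoxy group through its oxygen and C3 bears a hydrogen, with a triple bond between these two carbons.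

Now pair the ends. C7-C5 forms between the nitrile oxide carbon and the methoxy-bearing alkyne carbon. O4-C3 forms between the oxygen of the nitrile oxide and the alkyne carbon with the hydrogen. What happens to the two triple bonds? C7-N8 drops to a double bond, and C5-C3 drops to a double bond as well. What is new in the product is a five-membered ring of O4, N8, C7, C5 and C3, in which C7 bears the aryl group, C5 the methoxy group and C3 its hydrogen.

Counted from the separated molecules: electronic energies, gas phase, geometries from B3LYP-D3(BJ)/def2-SVP throughout. The barrier of this step: 18.7 kcal/mol at M06-2X/def2-TZVP; 15.1 kcal/mol at ωB97M-V/def2-TZVP; the move, -3.6 kcal/mol. The class's own record, 138 steps computed alike: a median move of -3.0 kcal/mol, eight of ten from -3.8 kcal/mol to -1.6 kcal/mol: this step lies inside that span. For a next step of this class computed alike, add the class's median to its barrier at M06-2X/def2-TZVP and allow 1.4 kcal/mol either way for the barrier at ωB97M-V/def2-TZVP: eight of ten or more of the counted steps lay inside. For this step the sum of 18.7 kcal/mol and the median is 15.7 kcal/mol; the barrier at ωB97M-V/def2-TZVP is 15.1 kcal/mol, 0.6 kcal/mol away, within the allowance; without the median the distance is 3.6 kcal/mol. This step is one of the 138 steps counted.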